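Student: How close can someone come to the transition state of this ring closure when only the drawings are at hand?

Let us begin with what the forecaster could see. It had the two starting molecules, the product, the list of bonds that change, and the method that the answer was to refer to. It had no energy, no length, no bond order and no charge. The reaction on the page is `C[C:2](C)=[NH:4].N/[CH:9]=[CH:6]\N>>C[C:2]1(C)[NH:4][CH:6](N)[CH:9]1N`. To fix the names, partner A is `N/[CH:9]=[CH:6]\N`, which bears C6 and C9, and partner B is `C[C:2](C)=[NH:4]`, which bears C2 and N4. In the drawn structures C2-C9 forms and N4-C6 forms, and these two new bonds close the four-membered ring of the product `C[C:2]1(C)[NH:4][CH:6](N)[CH:9]1N`. In the same step C6-C9 drops to a single bond, and C2-N4 drops to a single bond as well. C2 carries two methyl groups, while C6 and C9 each carry an amino group.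

From this the forecaster reasoned as follows. It thought that a thermal closure of such a ring could not run through a symmetric path. The forecaster argued that the two amino groups would make the alkene carbons of partner A nucleophilic, and that C2 of partner B would be the electrophilic site. It expected C9 to attack C2, with positive charge gathering on C6 next to its amino group and negative charge on N4, which would then swing in toward C6. The carbon-carbon contact should therefore be partly made at the saddle point, and the nitrogen-carbon contact should still be long. For the height of the barrier the forecaster weighed two sides. It reasoned that the two methyl groups on C2 would weaken the imine as an electrophile, and that separating charge without a surrounding medium should be costly. Against this the forecaster judged that the alkene with its two amino groups would be a very strong donor, and that turning two pi bonds into two sigma bonds should release energy. For the position of the saddle point the forecaster reasoned that one bond would have come a long way and the other would have hardly started, so that the whole should sit central between the two ends.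

Now to the calculation, starting with geometry. At the saddle point the reacting atoms form a ring of four atoms, and the optimised structure has a C2-C9 distance of 1.99 Å at the transition state. For this carbon-carbon contact, the forecast of 2.10 Å for C2-C9 is 0.11 Å longer than the calculated value and counts as a hit. Across the ring, the other contact appears as an N4-C6 distance of 2.25 Å. The forecast of 2.70 Å for N4-C6 is 0.45 Å longer than the calculated value. For scale, the finished ring shows a C2-C9 distance of 1.57 Å at the product end of the path and an N4-C6 distance of 1.47 Å.

Lengths alone do not tell how much bonding is in place, and for that we need one convention: the bond orders are of Wiberg's kind, in the IAO basis and the charges are IAO charges, at B3LYP-D3(BJ)/def2-SVP. On this measure C2-C9 has made 50% of its change in bond order at the transition state, while N4-C6 has made 22% of its change in bond order. Averaging over both, the two forming bonds have made 36% of their change in bond order on average. On the place of the saddle point along the path, the blind forecast that the transition state would be central does not hold: the saddle point is early.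

The energy remains, and it too needs its convention: the level is ωB97M-V/def2-TZVP//B3LYP-D3(BJ)/def2-SVP in the gas phase and the energies are given in electronic energy, unless something else is named; a barrier is counted from the separated molecules. The climb comes out as a 52.3 kcal/mol barrier in electronic energy above the separated molecules at ωB97M-V/def2-TZVP//B3LYP-D3(BJ)/def2-SVP in the gas phase. Set against that number, the blind forecast of 36.0 kcal/mol for the barrier in electronic energy above the separated molecules at ωB97M-V/def2-TZVP//B3LYP-D3(BJ)/def2-SVP in the gas phase lies 16.3 kcal/mol under the calculated value.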